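Start with the groups that sit on and next to the reacting atoms in the structures as drawn: `C/[N:8]=[C:2](\c1ccccc1Cl)[O:4][c:5]1ccccc1>>C[N:8]([C:2](c1ccccc1Cl)=[O:4])[c:5]1ccccc1`. The step drawn here, read from left to right, is a Chapman rearrangement.

What do you see on the left? C2 carries three things: a double bond to N8, a single bond to O4, and a benzene ring with a chlorine on the ring carbon adjacent to the one attached to C2. N8 bears a methyl group, and that group and the double bond to C2 are all it has. O4 is a bridge: it links C2 to C5, and C5 is a carbon of a phenyl ring with no substituent at all. The reactant is therefore an aryl imidate, a neutral molecule with no formal charge on any atom.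

Which atoms take part? Four of them: C2, O4, C5 and N8. Now read the labels on the right. Where has C5 gone? C5-O4 breaks and C5-N8 forms, so the phenyl ring leaves oxygen and ends up on nitrogen. In the same step, C2-N8 drops to a single bond and O4-C2 rises to a double bond. Does any ring open or close? No: both benzene rings stay whole in the drawn change.

What is new on the right? An amide: C2 now bears a carbonyl oxygen, and N8 bears three carbon groups, namely the methyl group, the phenyl ring and the acyl carbon C2.

Counted from the reactant at its lowest located minimum: electronic energies, gas phase, geometries from B3LYP-D3(BJ)/def2-SVP throughout. +1.2 kcal/mol: by so much this step's barrier moves from B3LYP-D3(BJ)/def2-SVP, 40.9 kcal/mol, to ωB97M-V/def2-TZVP, 42.1 kcal/mol. Eight of ten of the 102 steps of its class computed alike show a move between -0.8 kcal/mol and +1.2 kcal/mol, with a median of +0.3 kcal/mol: this step lies at the upper edge of that span. Between B3LYP-D3(BJ)/def2-SVP and ωB97M-V/def2-TZVP the class's median move is small, +0.3 kcal/mol: on a next step of this class computed alike it is the allowance that counts: 1.1 kcal/mol around the barrier at B3LYP-D3(BJ)/def2-SVP with the median added, as in eight of ten or more of these steps. Held against this step: the sum, 41.2 kcal/mol, lies 0.9 kcal/mol from the barrier at ωB97M-V/def2-TZVP, 42.1 kcal/mol: inside the allowance.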